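The question: for `c1cc(-[c:8]2[cH:6][c:4](O)c(O)c(c2)[N+]([O-])=O)nc(-c2ccccc2)n1.[CH3:7]>>c1cccc(c1)-c1nc([C:8]2[C@H:6]([CH3:7])[C:4](O)C(O)=C([N+]([O-])=O)C=2)ccn1`, how high is the barrier and how long is C6-C7 at the saddle point?

The forecaster saw the structures, the bonds that change, the level, the medium and the question; it saw no number of the calculation. What happens here is an addition of a small carbon radical to a ring carbon of a six-membered aromatic ring. In the substrate, C6 carries a hydrogen, C4 bears a hydroxyl group and C8 bears a pyrimidine ring with a phenyl group. C7 is the carbon of the methyl radical. The one new bond is C6-C7, and in the drawn product C6-C4 and C8-C6 each drop to a single bond.

The forecaster reasoned that C6 should turn from a flat centre into a tetrahedral one. It expected the spin to spread over C4, C8 and the ring carbon bearing the nitro group. The forecaster argued that the nitro group and the pyrimidine ring should stabilise that spin. It reasoned that the mildly nucleophilic methyl radical should be attracted to an electron-poor ring. The forecaster thought that the electronic barrier should therefore fall below that of addition to plain benzene. It assumed that joining two species should add an entropy penalty on top. The forecaster concluded that the free energy barrier should be the sum of these two parts. It judged that a low electronic barrier and an exothermic step should give an early transition state. The forecaster inferred that C6-C7 should be long there, a little longer than for addition to benzene.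

Now the answer. For the energies, values are gas-phase free energy (low modes treated after Grimme, 298 K, 1 atm), counted from the separated molecules. The source of both energies and geometries is OrbMol v2 (a neural network potential).

Comparing the two sides of the reaction, the calculation arrives at a reaction energy that comes to -12.3 kcal/mol between the separated, relaxed molecules of the two sides. For the climb to the transition state, it yields a barrier of 14.2 kcal/mol. The blind guess of 13.5 kcal/mol for the barrier was 0.7 kcal/mol too low. The path started from a single initial conformer.

Next, the geometry around the attacked carbon. One ring bond shows C6-C4 of length 1.37 Å at the start of the path, C6-C4 measuring 1.39 Å at the saddle and C6-C4 measuring 1.48 Å at the product end. Its partner on the other side of the ring has C8-C6 measuring 1.40 Å at the reactant end, C8-C6 measuring 1.42 Å in the transition state and C8-C6 measuring 1.51 Å at the product end of the path. The new bond itself comes out with C6-C7 of length 1.55 Å at the path's product end, against C6-C7 measuring 2.28 Å at the saddle. The guess of 2.32 Å for C6-C7 came out 0.04 Å too long. The potential mimics ωB97M-V/def2-TZVPD. A shift fitted to DFT on steps of this kind raised the energy of the separated reactants by four tenths of a kcal/mol.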